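`C[C:1](C)=[S+:5][O-:7].[CH2:2]=[CH2:4]`

Five atoms make up the ring in which the bonds change at the transition state: C1, S5 and O7 of `C[C:1](C)=[S+:5][O-:7]`, and C2 and C4 of `[CH2:2]=[CH2:4]`. In `C[C:1](C)=[S+:5][O-:7]`, C1 bears two methyl groups and is doubly bonded to S5, which carries a positive formal charge, and O7 on S5 carries a negative one. The partner `[CH2:2]=[CH2:4]` brings one carbon-carbon double bond with two methylene ends. Two bonds form: C1-C2 joins the substituted carbon to one methylene end, and O7-C4 joins the oxygen to the other. C1-S5 drops to a single bond, and C2-C4 drops to a single bond. The product `CC1(C)CCOS1` is a five-membered ring in which sulfur and oxygen are bonded to each other, and it carries no formal charges. How high does the saddle point of this step lie? From which starting point is that height counted, and how far does the number depend on the level of theory? As a convention for what follows, unless something else is named, an energy here is an electronic energy at ωB97M-V/def2-TZVP on geometries from B3LYP-D3(BJ)/def2-SVP in the gas phase, and a barrier is counted from the separated molecules. For this step the calculation gives a 23.7 kcal/mol barrier in electronic energy above the separated molecules at ωB97M-V/def2-TZVP//B3LYP-D3(BJ)/def2-SVP in the gas phase. A second starting point gives a second number: the same saddle point has a 26.9 kcal/mol barrier in electronic energy above the complex of the two partners at ωB97M-V/def2-TZVP//B3LYP-D3(BJ)/def2-SVP in the gas phase. The distance between the two zeros can also be read at the level used for the geometries. Counted from the complex of the two partners the barrier in electronic energy at B3LYP-D3(BJ)/def2-SVP in the gas phase is 5.7 kcal/mol higher than counted from the separated molecules. The depth of the complex is no sharp number here: in a double-zeta basis close partners borrow each other's basis functions, and that lowers both the complex and the transition state by a few kcal/mol against the separated molecules. That leaves the level of theory. The structures stay fixed, and only the method that evaluates their energies changes. On the geometries optimised at B3LYP-D3(BJ)/def2-SVP, the saddle point's and those of the minima on both sides, the barrier in electronic energy above the separated molecules in the gas phase comes to 13.7 kcal/mol at B3LYP-D3(BJ)/def2-SVP, 17.8 kcal/mol at M06-2X/6-311+G(d,p), 20.4 kcal/mol at ωB97X-D/6-311+G(d,p), 25.8 kcal/mol at ωB97X-D/def2-TZVP and 23.7 kcal/mol at ωB97M-V/def2-TZVP. Three of these values can also be read as shifts against the level of the geometries. On the same structures, going from B3LYP-D3(BJ)/def2-SVP to M06-2X/6-311+G(d,p)//B3LYP-D3(BJ)/def2-SVP, in electronic energy in the gas phase, raises the barrier, counted from the separated molecules, by 4.1 kcal/mol. Likewise, going from B3LYP-D3(BJ)/def2-SVP to ωB97X-D/6-311+G(d,p)//B3LYP-D3(BJ)/def2-SVP, in electronic energy in the gas phase, raises the barrier, counted from the separated molecules, by 6.6 kcal/mol. Finally, going from B3LYP-D3(BJ)/def2-SVP to ωB97X-D/def2-TZVP//B3LYP-D3(BJ)/def2-SVP, in electronic energy in the gas phase, raises the barrier, counted from the separated molecules, by 12.1 kcal/mol.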